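Let us start with what stands on the left of the board, `COc1ccccc1[S@:8](=O)[O:4][CH2:6][C:7]#[C:9]C`. Sulfur S8 carries a benzene ring with a methoxy group on the neighbouring ring carbon, a doubly bonded oxygen, and O4. From O4 the chain runs to the methylene carbon C6, which sits on the alkyne carbon C7, and the other alkyne carbon, C9, bears a methyl group.

The whole change as drawn is `COc1ccccc1[S@:8](=O)[O:4][CH2:6][C:7]#[C:9]C>>COc1ccccc1[S:8](=O)([C:9](C)=[C:7]=[CH2:6])=[O:4]`. As drawn, from left to right, this step is a [2,3] rearrangement of a propargyl sulfinate to an allenyl sulfone. Reading the two sides against each other, we see that C9-S8 forms and C6-O4 breaks. O4-S8 rises to a double bond, and so does C7-C6. C9-C7 is drawn triple on the left and double on the right.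

The saddle point and the minima on both sides are optimised at B3LYP-D3(BJ)/def2-SVP in gas phase, and at the saddle point the reacting atoms form a ring of five atoms. Every other level here is a single point on those geometries. How high does the saddle point stand above the reactant? How far does that number differ from level to level? And what separates the two ends of the step at each level?

For all that comes now, energies are given in electronic energy at B3LYP-D3(BJ)/def2-SVP in the gas phase and a barrier is counted from the reactant at its lowest located minimum, unless something else is named. The geometry's own level gives a barrier of 32.9 kcal/mol at B3LYP-D3(BJ)/def2-SVP in the gas phase, in electronic energy, above the reactant at its lowest located minimum.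

We now take the other levels, one functional after another and one basis set after another. Our next single point carries a barrier of 28.9 kcal/mol at PBE0-D3(BJ)/def2-SVP//B3LYP-D3(BJ)/def2-SVP in the gas phase, in electronic energy, above the reactant at its lowest located minimum. The same functional on the second basis set gives a barrier of 22.0 kcal/mol at PBE0-D3(BJ)/def2-TZVP//B3LYP-D3(BJ)/def2-SVP in the gas phase, in electronic energy, above the reactant at its lowest located minimum. The third functional, on that second basis set, brings a barrier of 27.5 kcal/mol at ωB97X-D/def2-TZVP//B3LYP-D3(BJ)/def2-SVP in the gas phase, in electronic energy, above the reactant at its lowest located minimum.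

Now the two ends of the step, in the same order of levels. We begin with a reaction energy of 0.6 kcal/mol at B3LYP-D3(BJ)/def2-SVP in the gas phase, in electronic energy, between the reactant and the product, each at its lowest located minimum. Next on the board comes a reaction energy of -2.7 kcal/mol at PBE0-D3(BJ)/def2-SVP//B3LYP-D3(BJ)/def2-SVP in the gas phase, in electronic energy, between the reactant and the product, each at its lowest located minimum. The second basis set gives a reaction energy of -15.4 kcal/mol at PBE0-D3(BJ)/def2-TZVP//B3LYP-D3(BJ)/def2-SVP in the gas phase, in electronic energy, between the reactant and the product, each at its lowest located minimum. The third functional gives a reaction energy of -13.1 kcal/mol at ωB97X-D/def2-TZVP//B3LYP-D3(BJ)/def2-SVP in the gas phase, in electronic energy, between the reactant and the product, each at its lowest located minimum.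

We return to the saddle point and write each barrier against the geometry's own level. Set against B3LYP-D3(BJ)/def2-SVP, PBE0-D3(BJ)/def2-SVP//B3LYP-D3(BJ)/def2-SVP lowers the barrier, counted from the reactant at its lowest located minimum, by 4.0 kcal/mol; both barriers are in electronic energy in the gas phase. On the second basis set, set against B3LYP-D3(BJ)/def2-SVP, PBE0-D3(BJ)/def2-TZVP//B3LYP-D3(BJ)/def2-SVP lowers the barrier, counted from the reactant at its lowest located minimum, by 10.9 kcal/mol; both barriers are in electronic energy in the gas phase. With the third functional, set against B3LYP-D3(BJ)/def2-SVP, ωB97X-D/def2-TZVP//B3LYP-D3(BJ)/def2-SVP lowers the barrier, counted from the reactant at its lowest located minimum, by 5.4 kcal/mol; both barriers are in electronic energy in the gas phase.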